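The first structure, `CC(C)(O)C(N)=C=O`, is an open-chain molecule; with labels it is written `C[C:3](C)([OH:2])[C:4](=[C:5]=O)[NH2:6]`. C3 is a saturated carbon that carries two methyl groups, the hydroxyl oxygen O2 and the carbon C4. C4 bears the amino nitrogen N6 and is drawn with a double bond to C5. C5 in turn is drawn with a double bond to an unlabelled oxygen, so two double bonds meet at C5. O2 and C5 are not bonded to each other; C3 and C4 lie between them. No atom carries a formal charge, and there is no ring.

Which of several like atoms carries a label into the next step is our convention, no finding; otherwise an atom keeps its label throughout. From the first structure to the last, by the labels: C5-O2 and C5-C3 are there at the end and were not at the start; C3-O2 and C5-C4 were there at the start and are not at the end.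

What does each of the two steps change, taken one by one? Which molecule stands between them? How high is each saddle point, and how far has each changing bond come there? For each step the data hold three structures, the reactant, the saddle point and the product, and the discussion sets these side by side. All the drawn molecules are isomers of one another.

In step 1 C5-O2 forms and C3-O2 breaks. O2 is drawn with its hydrogen on both sides of this step, so it is the hydroxyl group as a whole that has a new carbon partner. The product is `CC(C)=C(N)C(=O)O`, with labels `C[C:3](C)=[C:4]([C:5](=O)[OH:2])[NH2:6]`. In it C5 bears the unlabelled doubly bonded oxygen and the hydroxyl oxygen O2; it is the carbon of a carboxylic acid group. C3 has its two methyl groups and C4 as its only neighbours. C4-C3 rises to a double bond and C5-C4 drops to a single bond, as the two drawings show. The amino group stands on C4 on both sides. The product is open-chain and without formal charges. At the saddle point the reacting atoms O2, C3, C4 and C5 form a ring of four atoms. How high does that ring lie?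

At B3LYP-D3/TZVP in the gas phase, all energies are electronic energies, without zero-point or thermal corrections; a barrier counts from the molecule before its step, optimised on its own. The RGD1 data set reports no path followed from any of these saddle points at a DFT level: it tied each to its reaction by a trained classifier; the energies, at B3LYP-D3/TZVP, are the set's; the bond orders and charges, at B3LYP-D3(BJ)/def2-SVP on its geometries, are ours. The data set lists steps 1 and 2 in the opposite direction: there the side told here as the reactant is listed as the product, and the barrier told here is counted from the data set's own energies of the saddle point and of that side.

For this hydroxyl shift the computed result is a barrier of 34.2 kcal/mol for step 1. It comes with a reaction energy of -31.1 kcal/mol for step 1. The way back meets a reverse barrier of 65.3 kcal/mol for step 1.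

How far has each of the four bonds of the ring come in the one picture at the saddle point? On the terms used: charges are IAO charges and bond orders are Wiberg bond orders in the IAO basis, at B3LYP-D3(BJ)/def2-SVP on the data set's geometries. The two bonds to O2 show 1.96 Å for C3-O2 and 1.67 Å for C5-O2 at the saddle point of step 1. The optimised structure has a bond order of 0.43 for C3-O2 and a bond order of 0.59 for C5-O2. In the carbon frame of the ring it has a bond order of 1.14 for C4-C3 and a bond order of 1.38 for C5-C4.

The reactant of the second step is `C[C:3](C)=[C:4]([NH2:6])[C:5](=O)[OH:2]`. In step 2 C5-C3 forms and C5-C4 breaks. In the reactant the carboxylic acid carbon C5 is bonded to C4; in the product it is bonded to C3. The acid group itself is drawn alike on both sides, with its doubly bonded oxygen and its hydroxyl group. The product is `CC(C)([C-]=[NH2+])C(=O)O`, with labels `C[C:3](C)([C:5](=O)[OH:2])[C-:4]=[NH2+:6]`. In it C3 is a saturated carbon with four carbon neighbours: the two methyl groups, C5 and C4. C4 has only two neighbours, C3 and N6, and is drawn with a formal negative charge. N6, with its two hydrogens, is drawn with a formal positive charge. C4-N6 rises to a double bond and C4-C3 drops to a single bond in the drawings. The product has no ring. At the saddle point three of the four reacting atoms, C3, C4 and C5, form a ring, and N6 stands outside it, bonded to C4.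

The computed lengths in that ring are 1.72 Å for C5-C4 and 1.74 Å for C5-C3 at the saddle point of step 2. The bond orders are a bond order of 0.60 for C5-C4 and a bond order of 0.57 for C5-C3. Beside them stand a bond order of 1.42 for C4-N6 and a bond order of 1.21 for C4-C3. How high is this saddle point? The calculation finds a barrier of 59.7 kcal/mol for step 2. The step has a reaction energy of 32.8 kcal/mol for step 2, and the way back meets a reverse barrier of 26.9 kcal/mol for step 2.

With the last side reached, the two steps can be set on one common scale, and what that scale does and does not show has to be said beforehand.

We have joined these steps, which the data set holds as separate entries: one entry's product is the next entry's reactant, and its energies in the two entries agree within 0.05 kcal/mol. The numbers do not say that a molecule would take this road.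

How is a height on the common scale made? The product of step 1 lies 31.1 kcal/mol below the starting molecule; step 2's barrier is 59.7 kcal/mol; so its saddle point lies 28.6 kcal/mol above the starting molecule. Where is the top of this profile? The highest point of this chain is the saddle point of step 1, 34.2 kcal/mol above the starting molecule. On the last side: this chain ends 1.7 kcal/mol above the starting molecule. On the two barriers: step 2 has the largest barrier, 59.7 kcal/mol, which is also the largest rise to any later saddle point: judged by electronic energy, it is the slowest step of this chain. The slowest step of this chain is not its highest point: step 2 has the largest barrier, and the highest point is the saddle point of step 1.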